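The diene `[CH2:2]=[CH:8]/[CH:4]=[CH:3]/COC` carries a methoxymethyl group on C3, and the diene `[CH2:2]=[CH:8]/[CH:4]=[CH:3]/C` carries a methyl group on that same carbon. At the other end of each diene, C2 is a methylene carbon with two hydrogens. The partner `N#C/[CH:9]=[CH:1]/C#N` has one cyano group on C1 and one on C9. The new bonds C2-C9 and C3-C1 form, and the product holds a ring of six carbons. The group that varies therefore sits on an atom that gains a bond, and the oxygen of the methoxymethyl group stands two bonds away from C3.

What should this change do to the barrier? From the structures one would expect both groups to act on the diene only through the sigma framework, since neither should conjugate with it. The forecaster reasoned that the oxygen would pull electron density inductively and make the methoxymethyl group a slightly weaker donor than methyl. The forecaster expected the larger, more polarizable methoxymethyl group to offset this through contacts with the dienophile. The forecaster concluded that these effects would largely cancel and that the two barriers would come out about the same.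

The level is ωB97M-V/def2-TZVP//B3LYP-D3(BJ)/def2-SVP in the gas phase and the energies are given in electronic energy, unless something else is named; a barrier is counted from the separated molecules. As to the two barriers, the blind forecast that the two barriers would come out about the same does not hold: the barrier in electronic energy above the separated molecules at ωB97M-V/def2-TZVP//B3LYP-D3(BJ)/def2-SVP in the gas phase for the methoxymethyl member, 13.2 kcal/mol, is lower than that for the methyl member, 14.6 kcal/mol. Across the change of group, the barrier in electronic energy above the separated molecules at ωB97M-V/def2-TZVP//B3LYP-D3(BJ)/def2-SVP in the gas phase of the methoxymethyl member lies 1.4 kcal/mol below that of the methyl member. The blind forecast of 0.6 kcal/mol for the gap between the two barriers in electronic energy above the separated molecules at ωB97M-V/def2-TZVP//B3LYP-D3(BJ)/def2-SVP in the gas phase came out 0.8 kcal/mol too small.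

What do the forming bonds look like at each transition state? C3-C1 forms on the carbon that bears the group. In the optimised structures, C3-C1 at the transition state of the methoxymethyl member, 2.32 Å, is shorter than that bond at the transition state of the methyl member, 2.36 Å. C2-C9 forms at the methylene end. There, C2-C9 at the transition state of the methoxymethyl member, 2.21 Å, is longer than that bond at the transition state of the methyl member, 2.16 Å.

How far have these bonds come? Bond orders are Wiberg bond orders in the IAO basis, at B3LYP-D3(BJ)/def2-SVP. The mean share of their change in bond order that the two forming bonds have made at the transition state of the methyl member, 35%, and that at the transition state of the methoxymethyl member, 35%, are about the same. The transition state is early in both members.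

How evenly do the two bonds change? Here, the synchronicity at the transition state of the methoxymethyl member, 0.93, is larger than that at the transition state of the methyl member, 0.87.

Where does the step end? For the closed ring, the reaction energy in electronic energy between the separate, relaxed molecules of the two sides at ωB97M-V/def2-TZVP//B3LYP-D3(BJ)/def2-SVP in the gas phase for the methoxymethyl member, -49.4 kcal/mol, is lower than that for the methyl member, -47.2 kcal/mol.

With the geometry's own method, the barrier in electronic energy above the separated molecules at B3LYP-D3(BJ)/def2-SVP in the gas phase for the methyl member, 9.2 kcal/mol, is higher than that for the methoxymethyl member, 7.2 kcal/mol.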